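What happens to the barrier of this ring closure when the group on the aldehyde carbon is difluoromethyl in one case and 2-chlorophenyl in the other?

Let us begin with the drawing, because everything you need to ask about is already there: `CC(=O)[C:2]([CH:4]=[CH2:3])=[CH2:9].FC(F)[CH:7]=[O:1]>>CC(=O)[C:2]1=[CH:4][CH2:3][C@@H:7](C(F)F)[O:1][CH2:9]1`. The diene `[CH2:3]=[CH:4][C:2](=[CH2:9])C(C)=O` carries an acetyl group on C2, and its two ends are C3 and C9. The aldehyde `[O:1]=[CH:7]C(F)F` brings C7 and O1, with the difluoromethyl group sitting on C7. The other member uses `[O:1]=[CH:7]c1ccccc1Cl`, which has the 2-chlorophenyl group in that same place. Two bonds form, C3-C7 and C9-O1, and the product ring has six atoms. Meanwhile C4-C2 rises to a double bond, while C3-C4, C2-C9 and C7-O1 each drop to a single bond. So the group that varies stands directly on an atom that gains a bond, and everything else stays the same. Both transition states here are exo.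

Before any calculation, what could one say from these structures? The forecaster reasoned that a diene bearing an acetyl group would need a strongly electron-poor carbonyl partner. It reasoned that the two fluorines would pull density from the carbonyl by induction and leave C7 unusually electrophilic. It thought that the aryl aldehyde would start out steadied by conjugation with its ring and would partly give that up on the way to the transition state. The forecaster concluded that the difluoromethyl member should have the lower barrier, and it guessed a size for the gap.

What follows is electronic energy at ωB97M-V/def2-TZVP on geometries from B3LYP-D3(BJ)/def2-SVP in the gas phase, with each barrier counted from the separated molecules, wherever nothing else is named. The blind forecast that the difluoromethyl member would have the lower barrier holds: the barrier in electronic energy above the separated molecules at ωB97M-V/def2-TZVP//B3LYP-D3(BJ)/def2-SVP in the gas phase for the difluoromethyl member, 15.1 kcal/mol, is lower than that for the 2-chlorophenyl member, 19.7 kcal/mol. As for the size of the gap, the blind forecast of 4.0 kcal/mol for the gap by which the difluoromethyl member would lie below the other, both barriers taken in electronic energy above the separated molecules at ωB97M-V/def2-TZVP//B3LYP-D3(BJ)/def2-SVP in the gas phase, came out 0.6 kcal/mol too small, which counts as a hit. Set the two members side by side and the barrier in electronic energy above the separated molecules at ωB97M-V/def2-TZVP//B3LYP-D3(BJ)/def2-SVP in the gas phase of the difluoromethyl member lies 4.6 kcal/mol below that of the 2-chlorophenyl member. For comparison, the barrier in electronic energy above the separated molecules at B3LYP-D3(BJ)/def2-SVP in the gas phase for the difluoromethyl member, 8.5 kcal/mol, is lower than that for the 2-chlorophenyl member, 14.2 kcal/mol.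

Now let us look inside the two transition states. The bond orders are of Wiberg's kind, in the IAO basis and the charges are IAO charges, at B3LYP-D3(BJ)/def2-SVP. The group stands on C7, and the new bond at that atom is C3-C7. The two members are about the same in the share of its change in bond order that C3-C7 has made, the charge on C3, the charge on C9 and the charge on O1, all at the transition state. On the carbon that carries the group, the calculation shows a charge of 0.15 e on C7 at the transition state of the 2-chlorophenyl member, beside a charge of 0.13 e on C7 at the transition state of the difluoromethyl member. Where the step ends, with the ring closed, the reaction energy in electronic energy between the separate, relaxed molecules of the two sides at ωB97M-V/def2-TZVP//B3LYP-D3(BJ)/def2-SVP in the gas phase for the 2-chlorophenyl member, -31.9 kcal/mol, is higher than that for the difluoromethyl member, -39.0 kcal/mol.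

That leaves the other new bond, C9-O1, at the oxygen of the aldehyde. The share of its change in bond order that C9-O1 has made at the transition state of the 2-chlorophenyl member, 46%, is larger than that at the transition state of the difluoromethyl member, 35%. How does the barrier go with that share in this pair?

In this pair the lower barrier in electronic energy above the separated molecules at ωB97M-V/def2-TZVP//B3LYP-D3(BJ)/def2-SVP in the gas phase goes with the smaller share of its change in bond order that C9-O1 has made at the transition state.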